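Which bonds change in the step `CC(C)(C)[C:1]#[N+:3][CH2-:7].C[C:2]#[C:5]Br>>CC(C)(C)[C:1]1=[N:3][CH2:7][C:5](Br)=[C:2]1C`, and what does its barrier come to at two levels of theory?

In the ylide `[CH2-:7][N+:3]#[C:1]C(C)(C)C`, C1 carries a tert-butyl group, N3 between C1 and C7 bears the formal positive charge, and C7 is a methylene end with the formal negative charge; in the alkyne `C[C:2]#[C:5]Br`, C2 carries a methyl group and C5 a bromine atom. The step drawn here, read from left to right, is a 1,3-dipolar cycloaddition of a nitrile ylide to an alkyne.

C1 and C7 are the two ends of the ylide, and C2 and C5 are the two ends of the triple bond. Two bonds form: C1-C2 links the carbon bearing the tert-butyl group to the carbon bearing the methyl group, and C7-C5 links the methylene end to the carbon bearing bromine. The product `C[C:2]1=[C:5](Br)[CH2:7][N:3]=[C:1]1C(C)(C)C` holds a new five-membered ring with one nitrogen atom. N3 now bears no formal charge and is double-bonded to C1, C7 is a ring methylene between N3 and C5, and C2-C5 is now a double bond.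

Geometries from B3LYP-D3(BJ)/def2-SVP; on them electronic energies in the gas phase, barriers from the complex of the two partners. This step's barrier is 14.6 kcal/mol at M06-2X/def2-TZVP and 14.0 kcal/mol at ωB97M-V/def2-TZVP: it moves by -0.6 kcal/mol. Its class, 42 steps computed alike, has a median of -0.2 kcal/mol for that change, with eight of ten from -0.5 kcal/mol to +0.3 kcal/mol: this step lies under the lower end of that span. A small median move, -0.2 kcal/mol: the allowance is what to mind; the barrier at ωB97M-V/def2-TZVP of a next step computed alike is estimated by its barrier at M06-2X/def2-TZVP with the class's median added, give or take 0.5 kcal/mol: the sum lay that near in eight of ten or more of the steps counted. If nothing is added, this step's barrier at M06-2X/def2-TZVP is 0.6 kcal/mol off the one at ωB97M-V/def2-TZVP; with the median added the sum reads 14.4 kcal/mol and misses by 0.4 kcal/mol: within the allowance; the allowance is the greater distance from the median to an end of the span, so a step past the end nearer the median may still lie within it. The 42 steps counted include this step.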